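`CC[C@:4]1(C(F)(F)F)[CH2:1][C:2](=O)[O:8]1>>CC[C:4](C(F)(F)F)=[CH2:1].O=[C:2]=[O:8]`

`CC[C@@:4]1(C2CC2)[CH2:1][C:2](=O)[O:8]1>>CC[C:4](C1CC1)=[CH2:1].O=[C:2]=[O:8]`

As drawn, from left to right, either reaction is a loss of carbon dioxide from a beta-lactone ([2+2] cycloreversion to an alkene).

Same in both: the reactant is a four-membered ring of three carbons and one oxygen, a cyclic ester. Going round the ring by the labels, C4 is bonded to the methylene carbon C1, C1 to the carbonyl carbon C2, C2 to the ring oxygen O8, and O8 back to C4. C4 also carries an ethyl group and is a stereocentre. The carbonyl oxygen stays on C2 throughout. The bond changes are the same in both reactions: C1-C2 breaks and C4-O8 breaks, which opens the ring into two fragments. C1-C4 rises to a double bond, and O8-C2 rises to a double bond. No bond forms between atoms that started unbonded. The one group that is changed sits directly on C4, a reacting atom: the trifluoromethyl member has a trifluoromethyl group there, the cyclopropyl member a cyclopropyl group. The bonds inside that group stay as drawn. Products: carbon dioxide, built from C2, O8 and the carbonyl oxygen, and an alkene with C1 as its methylene end and C4 bearing the ethyl group and the changed group.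

Which barrier is the lower is said only for gaps over 1.0 kcal/mol; the geometries come from the gas phase for both media; all barriers here are electronic energies from one level, B3LYP-D3(BJ)/def2-SVP; either member's barrier starts from the reactant at its lowest located minimum. The barriers in the gas phase are 39.3 kcal/mol for the trifluoromethyl member and 31.4 kcal/mol for the cyclopropyl member; the cyclopropyl member's is the lower by 7.9 kcal/mol. In a conductor-like polarizable continuum model of acetonitrile the barrier is 37.7 kcal/mol for the trifluoromethyl member and 23.8 kcal/mol for the cyclopropyl member; the cyclopropyl member's is the lower by 13.9 kcal/mol. Between the gas phase and the conductor-like model of acetonitrile the two barriers move by -1.6 kcal/mol (the trifluoromethyl member) and -7.6 kcal/mol (the cyclopropyl member); with its sign, as the cyclopropyl member's barrier less the trifluoromethyl member's, the gap reads -7.9 kcal/mol and then -13.9 kcal/mol: a move of 6.0 kcal/mol. With 196 pairs of 106 reactions of this class counted, the same change of medium moves a barrier by 4.3 kcal/mol in the median and a pair's gap by 1.4 kcal/mol, sizes without sign; eight of ten gaps move by 3.1 kcal/mol or less; where the gap is called in the gas phase, in 151 pairs, the order holds in the conductor-like model of acetonitrile in 140, turns in none and is too close to call in 11; this pair is among those counted. Turning to a further pair of the class, carry the gap over from the gas phase to the conductor-like model of acetonitrile unchanged and allow 3.1 kcal/mol, which covers eight cases of ten; a single barrier is another matter: its median move, 4.3 kcal/mol, is at least twice the gap's, 1.4 kcal/mol; how true the continuum model is lies outside these numbers. This pair's own move of the gap, 6.0 kcal/mol, lies beyond the 3.1 kcal/mol that covers eight cases of ten; and the order stands: the lower barrier is the cyclopropyl member's in the gas phase and in the conductor-like model of acetonitrile.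

How often such an estimate holds was counted on some computed cases of the class; for further cases it may hold less often.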